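You start from the drawing, and from what sits on or next to the reacting atoms: `O[CH2:9]O.C[C-:1]=[N+:4]=[C:2]=O>>C/[CH:1]=[N:4]/[C:2](=O)[CH:9](O)O`. Sorted by what happens to the bonds, this step stands with steps that start from two molecules, from a public data set, recomputed alike, in which likewise a carbon-carbon bond forms, a carbon-hydrogen bond forms, a carbon-hydrogen bond breaks and a carbon-nitrogen double bond becomes a single bond. In the steps of one class the same bonds change and the same ones share an atom; the members have at most 9 non-hydrogen atoms. What are the two molecules? The first is built around a single carbon, C9, which carries two hydroxyl groups and two hydrogens, one of them H9. Its partner is a chain drawn with consecutive double bonds. C1 carries a methyl group and the formal negative charge. N4, next to it, carries the formal positive charge. C2, bonded to N4 on its other side, carries a doubly bonded oxygen. Which bonds change? C9-H9 breaks, and the same hydrogen goes to C1, where C1-H9 forms. At the other end of the chain, C9-C2 forms and C2-N4 drops to a single bond. At the saddle point, the reacting atoms C1, H9, C9, C2 and N4 form a ring of five atoms. And what is new in the product? C1 bears the former H9 beside its methyl group, C2 is a carbonyl carbon between N4 and C9, and the formal charges are gone. Gas phase, electronic energies, barriers from the separated molecules; the geometries come from B3LYP-D3(BJ)/def2-SVP. At M06-2X/def2-TZVP this step's barrier is 20.9 kcal/mol, at ωB97M-V/def2-TZVP 19.4 kcal/mol: a move by -1.5 kcal/mol. That move has a median of -1.4 kcal/mol in its class (54 steps computed alike) and runs from -2.1 kcal/mol to -0.5 kcal/mol in eight of ten: this step lies inside that span. What to allow for on a next step of this class computed alike: 0.9 kcal/mol around the barrier at M06-2X/def2-TZVP with the class's median added, as in eight of ten or more of these steps. With nothing added this step's barriers at M06-2X/def2-TZVP and at ωB97M-V/def2-TZVP lie 1.5 kcal/mol apart; once the median is added the distance is 0.1 kcal/mol (the sum: 19.5 kcal/mol): within the allowance. This step is one of the 54 steps counted.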